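`O=[c:8]1[o:6][n:4][c:2](-[c:3]2ccco2)[o:1]1`

Two groups sit on the reacting ring as drawn, a furan ring on C2 and an unlabelled carbonyl oxygen on C8, in the reaction `O=[c:8]1[o:6][n:4][c:2](-[c:3]2ccco2)[o:1]1>>O=[C:8]=[O:6].c1co[c:3]([N:4]=[C:2]=[O:1])c1`. The step drawn here, read from left to right, is a loss of carbon dioxide from a dioxazolone to an isocyanate (the Lossen type). The reactant `O=[c:8]1[o:6][n:4][c:2](-[c:3]2ccco2)[o:1]1` holds a five-membered ring of the labelled atoms C8, O6, N4, C2 and O1, read in that sequence, with O1 closing back to C8. Two of these ring atoms are carbons, two are oxygens and one is a nitrogen. C8 is bonded to three oxygens: O6 and O1 in the ring, and the carbonyl oxygen outside it. O6 is joined to N4 by a single bond, and N4 is joined to C2 by a double bond. C2 bears O1, N4 and the furan carbon C3, and C3 stands next to the oxygen of the furan ring. Three bonds break as drawn: N4-O6 breaks, C8-O1 breaks and C3-C2 breaks. The dioxazolone ring is thereby opened at two places, and the furan ring is cut from C2. One bond forms, the new bond C3-N4, and C3 now bears nitrogen in place of carbon. In the carbon dioxide `O=[C:8]=[O:6]`, O6-C8 rises to a double bond, and C8 bears its two oxygens alone. In the isocyanate `[O:1]=[C:2]=[N:4][c:3]1ccco1`, C2-O1 rises to a double bond, and C2 stands between N4 and O1. Both barriers are electronic energies in the gas phase, counted from the reactant at its lowest located minimum, on geometries from B3LYP-D3(BJ)/def2-SVP. 40.3 kcal/mol at B3LYP-D3(BJ)/def2-SVP, 43.6 kcal/mol at ωB97M-V/def2-TZVP: this step's barrier moves by +3.3 kcal/mol between the two. Eight of ten of the 132 steps of its class computed alike show a move between +2.7 kcal/mol and +4.7 kcal/mol, with a median of +3.4 kcal/mol: this step lies inside that span. For a next step of this class computed alike: add the class's median to the barrier at B3LYP-D3(BJ)/def2-SVP and allow for 1.3 kcal/mol: so near the sum came to the barrier at ωB97M-V/def2-TZVP in eight of ten or more of these steps. On this step itself 40.3 kcal/mol with the median added gives 43.7 kcal/mol, 0.1 kcal/mol from the 43.6 kcal/mol at ωB97M-V/def2-TZVP: within that allowance.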